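`N[C:4](=[CH2:8])/[C:9](O)=[CH:6]\O`

We begin with the single change: the atom C4 carries an amino group in `[CH2:8]=[C:4](N)/[C:9](O)=[CH:6]\O` and a hydrogen in `[CH2:8]=[CH:4]/[C:9](O)=[CH:6]\O`. Everything around it is kept. Both chains run from the methylene end C8 through C4 and C9 to C6, with a hydroxyl group on C9 and another on C6. Let us put the amino case on the board with its labels, `N[C:4](=[CH2:8])/[C:9](O)=[CH:6]\O>>N[C:4]1=[C:9](O)[C@@H:6](O)[CH2:8]1`, and under it the hydrogen case, `O/[CH:6]=[C:9](/O)[CH:4]=[CH2:8]>>O[CH:6]1[CH2:8][CH:4]=[C:9]1O`.

What has to happen is plain from the drawings. The two chain ends meet and C6-C8 forms. C4-C8 drops to a single bond, C9-C6 drops to a single bond, and C9-C4 rises to a double bond. The product is a cyclobutene in either case, and the reacting atoms form a ring of four atoms at the saddle point.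

Where does the varied group sit relative to all this? C4 takes no part in the new bond. It is the direct neighbour of C8, which does, and it belongs to two of the bonds that change their order.

That leaves us with questions. What does the group on C4 do to the height of the barrier? How long is the new bond at each saddle point? Where along the path does each saddle point lie? Where does each ring closure end in energy?

A word on conventions as we turn to energies: what follows is electronic energy at ωB97M-V/def2-TZVP on geometries from B3LYP-D3(BJ)/def2-SVP in the gas phase wherever nothing else is named, with each barrier counted from the minimum at the reactant end of the path.

On the barrier, the calculation finds that going from the hydrogen member to the amino member lowers the barrier in electronic energy above the minimum at the reactant end of the path at ωB97M-V/def2-TZVP//B3LYP-D3(BJ)/def2-SVP in the gas phase by 1.3 kcal/mol, from 47.8 kcal/mol to 46.5 kcal/mol.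

Now the two saddle points. The group stands next to C8. The bond to ask about is C6-C8, and the optimised structures say that C6-C8 at the transition state of the hydrogen member, 2.23 Å, and that bond at the transition state of the amino member, 2.23 Å, are about the same.

As for the place of the saddle point on the path, the transition state is central in both members.

Next we ask where the step ends, and here the reaction energy in electronic energy between the minima at the two ends of the path at ωB97M-V/def2-TZVP//B3LYP-D3(BJ)/def2-SVP in the gas phase for the hydrogen member, 2.1 kcal/mol, is lower than that for the amino member, 4.8 kcal/mol.

We can also look at the barriers on the level of the geometries themselves. The hydrogen member has a 47.6 kcal/mol barrier in electronic energy above the minimum at the reactant end of the path at B3LYP-D3(BJ)/def2-SVP in the gas phase for the hydrogen member.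

The amino member has a 46.6 kcal/mol barrier in electronic energy above the minimum at the reactant end of the path at B3LYP-D3(BJ)/def2-SVP in the gas phase for the amino member.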